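Bonds to break in `C[C:2]1=[C:8](C(=O)C(F)(F)F)[O:4][C:1](=[O:9])[C:6]1=[O:5]>>C[C:2]([C:8](C(=O)C(F)(F)F)=[O:4])=[C:6]=[O:5].[C-:1]#[O+:9]`: O4-C1 and C1-C6, and none has to form. The ring of the reactant has five atoms, C2, C8, O4, C1 and C6, with the methyl group on C2, the trifluoroacetyl group on C8, and the exocyclic oxygens O9 on C1 and O5 on C6. C1 leaves with O9 as carbon monoxide, and C1-O9 rises to a triple bond. O4-C8 rises to a double bond. C6-C2 rises to a double bond. C2-C8 drops to a single bond. That leaves C6 bound to C2 and O5 only, and O4 as a ketone oxygen on C8.

The step drawn here, read from left to right, is a loss of carbon monoxide from a furan-2,3-dione to an alpha-oxoketene.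

Geometries first. The saddle point and the minima on both sides were optimised at B3LYP-D3(BJ)/def2-SVP, and every other level in these notes is a single point on those geometries.

Open questions: how high is this saddle point above the reactant at each level, how far apart do the levels put it, and what does each level say about the separated ketene and carbon monoxide?

What follows is electronic energy at B3LYP-D3(BJ)/def2-SVP in the gas phase wherever nothing else is named, with each barrier counted from the reactant at its lowest located minimum.

Baseline first: the step faces a barrier of 32.0 kcal/mol in electronic energy above the reactant at its lowest located minimum at B3LYP-D3(BJ)/def2-SVP in the gas phase. The first single point brings a barrier of 30.9 kcal/mol in electronic energy above the reactant at its lowest located minimum at B3LYP/6-31G(d)//B3LYP-D3(BJ)/def2-SVP in the gas phase. The next one comes to a barrier of 30.5 kcal/mol in electronic energy above the reactant at its lowest located minimum at B3LYP-D3(BJ)/6-31G(d)//B3LYP-D3(BJ)/def2-SVP in the gas phase. Then there is a barrier of 38.7 kcal/mol in electronic energy above the reactant at its lowest located minimum at PBE0-D3(BJ)/def2-SVP//B3LYP-D3(BJ)/def2-SVP in the gas phase. The last pair of single points opens with a barrier of 32.1 kcal/mol in electronic energy above the reactant at its lowest located minimum at ωB97X-D/6-311+G(d,p)//B3LYP-D3(BJ)/def2-SVP in the gas phase. It closes with a barrier of 33.0 kcal/mol in electronic energy above the reactant at its lowest located minimum at ωB97X-D/def2-TZVP//B3LYP-D3(BJ)/def2-SVP in the gas phase.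

Now the far side of the step, with the ketene and carbon monoxide apart from each other. Baseline again: the step has a reaction energy of 18.5 kcal/mol in electronic energy between the separate, relaxed molecules of the two sides at B3LYP-D3(BJ)/def2-SVP in the gas phase. The first single point brings a reaction energy of 15.2 kcal/mol in electronic energy between the separate, relaxed molecules of the two sides at B3LYP/6-31G(d)//B3LYP-D3(BJ)/def2-SVP in the gas phase. The next one comes to a reaction energy of 18.2 kcal/mol in electronic energy between the separate, relaxed molecules of the two sides at B3LYP-D3(BJ)/6-31G(d)//B3LYP-D3(BJ)/def2-SVP in the gas phase. Then there is a reaction energy of 26.4 kcal/mol in electronic energy between the separate, relaxed molecules of the two sides at PBE0-D3(BJ)/def2-SVP//B3LYP-D3(BJ)/def2-SVP in the gas phase. The last pair opens with a reaction energy of 13.1 kcal/mol in electronic energy between the separate, relaxed molecules of the two sides at ωB97X-D/6-311+G(d,p)//B3LYP-D3(BJ)/def2-SVP in the gas phase. It closes with a reaction energy of 13.5 kcal/mol in electronic energy between the separate, relaxed molecules of the two sides at ωB97X-D/def2-TZVP//B3LYP-D3(BJ)/def2-SVP in the gas phase.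

Now the shifts against the baseline barrier, taken in the order used above. To begin, in electronic energy in the gas phase, the change from B3LYP-D3(BJ)/def2-SVP to B3LYP/6-31G(d)//B3LYP-D3(BJ)/def2-SVP lowers the barrier, counted from the reactant at its lowest located minimum, by 1.1 kcal/mol. Next, in electronic energy in the gas phase, the change from B3LYP-D3(BJ)/def2-SVP to B3LYP-D3(BJ)/6-31G(d)//B3LYP-D3(BJ)/def2-SVP lowers the barrier, counted from the reactant at its lowest located minimum, by 1.5 kcal/mol. Then, in electronic energy in the gas phase, the change from B3LYP-D3(BJ)/def2-SVP to PBE0-D3(BJ)/def2-SVP//B3LYP-D3(BJ)/def2-SVP raises the barrier, counted from the reactant at its lowest located minimum, by 6.6 kcal/mol. For the fourth single point, in electronic energy in the gas phase, the change from B3LYP-D3(BJ)/def2-SVP to ωB97X-D/6-311+G(d,p)//B3LYP-D3(BJ)/def2-SVP moves the barrier, counted from the reactant at its lowest located minimum, by 0.1 kcal/mol, which counts as about the same. Finally, in electronic energy in the gas phase, the change from B3LYP-D3(BJ)/def2-SVP to ωB97X-D/def2-TZVP//B3LYP-D3(BJ)/def2-SVP moves the barrier, counted from the reactant at its lowest located minimum, by 1.0 kcal/mol, which counts as about the same.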